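What actually happens when these two molecules meet, how far along is the transition state, and how high is the climb: `CS/[CH:7]=[CH:6]/[CH:9]=[CH2:2].c1cc(C[CH:4]=[O:1])co1>>CS[C@@H:7]1[CH:6]=[CH:9][CH2:2][C@@H:4](Cc2ccoc2)[O:1]1`?

The forecaster pictured the aldehyde carbonyl adding across the sulfur-bearing diene to close a six-membered ring. The step drawn here, read from left to right, is a hetero-Diels-Alder reaction of a diene with a heterodienophile. Partner A is `[CH2:2]=[CH:9]/[CH:6]=[CH:7]/SC`, which bears C2, C6, C7 and C9, and partner B is `[O:1]=[CH:4]Cc1ccoc1`, which bears O1 and C4.

Let us read the structures before anything else. In partner A the chain runs C7, C6, C9, C2, with double bonds at C6-C7 and C2-C9 and the methylthio group on C7. In partner B the carbonyl joins C4 to O1, and a methylene group links C4 to the furan ring. Two bonds form, C2-C4 and C7-O1, and these close the ring of the product. In that ring C9-C6 rises to a double bond, and C2-C9, C6-C7 and C4-O1 each drop to a single bond.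

Now follow the forecaster's reasoning. The forecaster reasoned that the methylthio group on C7 would donate into the diene and build up electron density at C2. It reasoned that C4 would be the electrophilic end of the carbonyl. It concluded that C2-C4 should be the more advanced of the two new bonds. It thought that C7-O1 would trail because sulfur could stabilize partial positive character at C7, and because oxygen would be the harder end of the carbonyl. It expected a clear difference between the two lengths at the transition state, with C2-C4 the shorter. The forecaster judged the aldehyde to be an unactivated carbonyl. It reasoned that without acid the reaction would lack the strong polarization of a fast step, and it based its barrier on that. It reasoned that the forming bonds would be of mixed progress and the reaction moderately exothermic, and it expected a central transition state.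

Now to the calculation, one question at a time, and the geometry comes before the energies. The calculation locates an exo transition state with a single imaginary frequency of 541i cm-1. The optimised structure has C2-C4 at 1.93 Å at the transition state. The forecast of 2.08 Å for C2-C4 turned out 0.15 Å too long, which counts as a hit. The other new bond stands with C7-O1 at 2.20 Å. The forecast of 2.45 Å for C7-O1 turned out 0.25 Å too long. For comparison, the finished ring has C2-C4 at 1.53 Å at the product end of the path and C7-O1 at 1.40 Å. Look next at the motion across the saddle point: of the stretching of the two forming bonds in the imaginary mode, C2-C4 makes up 84%.

To follow the bonds themselves, note that by bond order is meant the Wiberg bond order in the IAO basis, by charge the IAO charge, at B3LYP-D3(BJ)/def2-SVP. At the saddle point we find C2-C4 with a bond order of 0.53 at the transition state and C7-O1 with a bond order of 0.25. Along the old framework there is C9-C6 with a bond order of 1.45, C2-C9 with a bond order of 1.36 and C6-C7 with a bond order of 1.41. The carbonyl shows C4-O1 with a bond order of 1.42. C2-C4 has covered 54% of the way to its product bond order, and C7-O1 has covered 25% of the way to its product bond order. On average the two forming bonds stand at 39% of their change in bond order. The blind forecast that the transition state would be central does not hold: this is an early transition state. Along the path the bonds change in one stage.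

As for the frontier orbitals, the gap from the HOMO of partner B to the LUMO of partner A at B3LYP-D3(BJ)/def2-SVP, 5.4 eV, is larger than the gap from the HOMO of partner A to the LUMO of partner B at B3LYP-D3(BJ)/def2-SVP, 4.7 eV.

Turning to the energies, unless the sentence names something else, read every energy as enthalpy at ωB97M-V/def2-TZVP on geometries from B3LYP-D3(BJ)/def2-SVP in the gas phase and every barrier as measured from the separated molecules. The 22.9 kcal/mol of electronic energy to distort partner A, the 18.0 kcal/mol of electronic energy to distort partner B and the electronic interaction energy of -26.3 kcal/mol between them add up to the barrier of 14.6 kcal/mol in electronic energy above the separated molecules at B3LYP-D3(BJ)/def2-SVP in the gas phase. Over the whole step the calculation gives a reaction energy of -27.4 kcal/mol in enthalpy between the separate, relaxed molecules of the two sides at ωB97M-V/def2-TZVP//B3LYP-D3(BJ)/def2-SVP in the gas phase. Finally, we arrive at a barrier that comes to 21.0 kcal/mol in enthalpy above the separated molecules at ωB97M-V/def2-TZVP//B3LYP-D3(BJ)/def2-SVP in the gas phase. The blind forecast of 25.0 kcal/mol for the barrier in enthalpy above the separated molecules at ωB97M-V/def2-TZVP//B3LYP-D3(BJ)/def2-SVP in the gas phase turned out 4.0 kcal/mol too high.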